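`CC(=O)c1ccc([C@:3]2(C)[CH2:9][CH:1]=[N:8]2)cc1>>CC(=O)c1ccc(/[C:3](C)=[N:8]/[CH:1]=[CH2:9])cc1` and `CC(=O)O[C@:3]1(C)[CH2:9][CH:1]=[N:8]1>>CC(=O)O/[C:3](C)=[N:8]/[CH:1]=[CH2:9]`.

The two reactions drawn here belong to one class: read from left to right, each is a four-electron ring opening of a 1-azetine.

The single change between the two structures is the group on C3. In the 4-acetylphenyl member, C3 is bonded to a carbon of a benzene ring that holds an acetyl group at the para position; in the acetoxy member, C3 is bonded to the single-bonded oxygen of an acetate unit. The rest of the two reactants is identical. Each holds a four-membered ring of C3, C9, C1 and N8, in which C9 is a methylene carbon, C1 bears one hydrogen and a double bond to N8, and C3 is a quaternary carbon that also bears a methyl group. In both reactions C9-C3 breaks. C9-C1 rises to a double bond, N8-C3 rises to a double bond, and C1-N8 drops to a single bond. The changed group sits directly on C3, at one end of the bond that breaks. Each product is an open chain: a vinyl group made of C9 and C1 stands on N8, and N8 is double-bonded to C3, which keeps its methyl group and the changed group.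

The numbers compared are electronic energies in the gas phase; the geometries come from B3LYP-D3(BJ)/def2-SVP for both levels; no lower barrier is named where the two lie within 1.0 kcal/mol; the zero of both barriers is the reactant at its lowest located minimum.

At B3LYP/def2-SVP one finds a barrier of 31.0 kcal/mol for the 4-acetylphenyl member and of 28.8 kcal/mol for the acetoxy member: the acetoxy member has the lower one, by 2.2 kcal/mol.

At B3LYP-D3(BJ)/def2-SVP, the 4-acetylphenyl member has a barrier of 30.9 kcal/mol and the acetoxy member one of 28.8 kcal/mol, a gap of 2.1 kcal/mol with the acetoxy member as the lower.

Set against B3LYP/def2-SVP, B3LYP-D3(BJ)/def2-SVP moves the 4-acetylphenyl member's barrier by -0.1 kcal/mol and the acetoxy member's by 0.0 kcal/mol; with its sign, as the acetoxy member's barrier less the 4-acetylphenyl member's, the gap reads -2.2 kcal/mol and then -2.1 kcal/mol: a move of 0.1 kcal/mol.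

For the 399 pairs counted in this class, which 336 reactions make up, a single barrier moves by a median of 0.3 kcal/mol, the gap of a pair by a median of 0.2 kcal/mol, signs left aside; eight of ten gaps keep within 0.8 kcal/mol; of the 266 pairs whose gap is called at B3LYP/def2-SVP, the order is kept at B3LYP-D3(BJ)/def2-SVP by 254, turned round by none and too close to call for 12; this pair is among those counted.

With a further pair of the class in view, the gap at B3LYP-D3(BJ)/def2-SVP is estimated as the gap at B3LYP/def2-SVP, plus or minus 0.8 kcal/mol in eight cases of ten; a single barrier moves further, though by less than twice as much: 0.3 kcal/mol in the median against 0.2 kcal/mol; these numbers are on the change of level alone, not on how true either level is.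

This pair's gap moves by 0.1 kcal/mol, within the 0.8 kcal/mol that eight of ten keep; the pair's order holds: the acetoxy member has the lower barrier at B3LYP/def2-SVP and at B3LYP-D3(BJ)/def2-SVP.

How often such an estimate holds was counted on some computed cases of the class; for further cases it may hold less often.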